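`CC(=O)[C:1]#[N+:9][O-:3].C[C:7]([N+](=O)[O-])=[CH2:2]`

Two bonds have to be made here, C1-C2 and O3-C7, and none is broken outright. The partners are `CC(=O)[C:1]#[N+:9][O-:3]`, an acetyl group on a carbon-nitrogen-oxygen chain, and `C[C:7]([N+](=O)[O-])=[CH2:2]`, an alkene that carries a methyl group and a nitro group on one carbon and nothing but hydrogens on the other. The whole change is `CC(=O)[C:1]#[N+:9][O-:3].C[C:7]([N+](=O)[O-])=[CH2:2]>>CC(=O)[C:1]1=[N:9][O:3][C@@:7](C)([N+](=O)[O-])[CH2:2]1`.

Reading the drawings, C1 is the carbon of the chain that holds the acetyl group, N9 is the positively charged nitrogen next to it, and O3 is the negatively charged oxygen at the end. On the alkene, C2 is the methylene end and C7 is the carbon with the methyl and nitro groups. C1 is joined to C2 and O3 to C7, so a ring closes. The product `CC(=O)[C:1]1=[N:9][O:3][C@@:7](C)([N+](=O)[O-])[CH2:2]1` has a ring of five atoms, made up of C1, N9, O3, C7 and C2. The triple bond C1-N9 drops to a double bond. The double bond C2-C7 drops to a single bond. C7 ends up as a carbon with four different neighbours: the ring oxygen, the ring methylene, the methyl group and the nitro group.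

What stays open after the drawing is done? How high is the climb? Where on the way does the top lie? And do the two new bonds close together or one after the other?

Two conventions are needed to follow the path. As to words, by bond order is meant the Wiberg bond order in the IAO basis. As to energies, what follows is electronic energy at B3LYP-D3(BJ)/def2-SVP in the gas phase wherever nothing else is named, with each barrier counted from the complex of the two partners.

The place to look at to start with is the region of the top, with an eye on the two gaps between the partners, the carbon-carbon one and the oxygen-carbon one. The computed path shows that at 25% of the stretch of the path in which the bonds change the electronic energy at B3LYP-D3(BJ)/def2-SVP in the gas phase is 12.9 kcal/mol above the complex of the two partners, with C1-C2 at 2.16 Å (bond order 0.28), O3-C7 at 2.56 Å (0.13). As to the location of the saddle point itself, the transition state lies at 26% of the stretch of the path in which the bonds change.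

The height of the climb comes out as a 12.9 kcal/mol barrier in electronic energy above the complex of the two partners at B3LYP-D3(BJ)/def2-SVP in the gas phase. A second energy on the same geometries yields a 15.1 kcal/mol barrier in electronic energy above the complex of the two partners at ωB97M-V/def2-TZVP//B3LYP-D3(BJ)/def2-SVP in the gas phase.

Next, look at the same two contacts near the product end, where the ring is about to settle. There, at 97% of the stretch of the path in which the bonds change the electronic energy at B3LYP-D3(BJ)/def2-SVP in the gas phase is 31.7 kcal/mol below the complex of the two partners, with C1-C2 at 1.52 Å (bond order 0.98), O3-C7 at 1.61 Å (0.82).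

That leaves the question of sequence for the two new bonds. In the calculation, along the path C1-C2 changes before O3-C7.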